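The bonds to be made and broken are read from `CC(=O)OC[CH2:4][S:2][S@:5](C(C)(C)C)=[O:6]>>CC(=O)OC[CH:4]=[S:2].CC(C)(C)[S:5][OH:6]`: H4-O6 forms, while H4-C4 and S2-S5 break. The step drawn here, read from left to right, is a syn elimination of a thiosulfinate over five centres, giving a thiocarbonyl compound and a sulfenic acid. The reactant `CC(=O)OC[CH2:4][S:2][S@@:5](=[O:6])C(C)(C)C` is built on a two-carbon chain. One end of this chain carries an acetate ester through its oxygen atom. The other end is the methylene carbon C4, which bears H4 and one further hydrogen and is bonded to S2. S2 is joined to S5, which carries a tert-butyl group and the doubly bonded O6 and is drawn with a defined configuration. At the saddle point the reacting atoms H4, C4, S2, S5 and O6 form a ring of five atoms. C4-S2 rises to a double bond in the thiocarbonyl compound `CC(=O)OC[CH:4]=[S:2]`, where C4 bears one hydrogen. S5-O6 drops to a single bond in the sulfenic acid `CC(C)(C)[S:5][OH:6]`, where O6 now bears the former H4. On geometries from B3LYP-D3(BJ)/def2-SVP throughout: electronic energies in the gas phase, with barriers from the reactant at its lowest located minimum. +2.1 kcal/mol: by so much this step's barrier moves from M06-2X/def2-TZVP, 25.4 kcal/mol, to ωB97M-V/def2-TZVP, 27.5 kcal/mol. The moves of 96 steps computed alike in its class have the median +2.1 kcal/mol; between +1.8 kcal/mol and +2.2 kcal/mol fall eight of ten moves: this step lies inside that span. The barrier at ωB97M-V/def2-TZVP of a next step computed alike is estimated by its barrier at M06-2X/def2-TZVP with the class's median added, give or take 0.3 kcal/mol: in the class itself that held for eight of ten or more of the steps. Left as they are, this step's two barriers are 2.1 kcal/mol apart; the sum with the median is 27.5 kcal/mol, 0.0 kcal/mol the distance left: within the allowance. This step belongs to the 96 steps counted.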